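Let us put the step on the board and read it slowly: `[C@@H]12c3cnccc3CC32CCN1C[CH2:5]3.C1(c2c(cccc2)C([N:8]1[O:1])=O)=O>>C1N2CC[C@]3([C@@H]2c2cnccc2C3)[CH:5]1.O=C1[N:8]([OH:1])C(c2ccccc12)=O`. The forecaster thought of the phthalimide oxyl as an oxygen-centred radical that would pull a hydrogen off C5 and leave a secondary alkyl radical on the substrate.

This is a hydrogen atom transfer to the phthalimide N-oxyl radical.

On the board, C5-H5 breaks and H5-O1 forms, with O1 sitting on N8 throughout. Now we follow how the forecaster read the site. The forecaster reasoned that C5 was a ring methylene beta to the amine nitrogen, and that it would get no direct help from the nitrogen lone pair. It argued that the amine nitrogen would slightly disfavour partial positive character at C5, because an electrophilic oxyl should prefer electron-rich hydrogens. The forecaster judged that the rigid cage would resist planarity at the radical centre, and that the pyridine ring was too remote to delocalise the spin. It concluded that the C5-H5 bond would be clearly stronger than the H5-O1 bond, and that the step would cost energy. The forecaster expected a real intrinsic barrier with scant help from polar effects at a deactivated site. It also expected a late transition state, with the hydrogen past the midpoint and closer to oxygen. The forecaster pictured C5-H5 as stretched and H5-O1 as short.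

Let us turn to the calculation and take things one at a time.

The source of geometries and energies is OrbMol v2 (a neural network potential). The potential aims to copy ωB97M-V/def2-TZVPD. A small network taught on like steps at the potential's target DFT level adjusted the electronic energies and left the geometries unchanged.

We fix our terms on the board: the scale is gas-phase electronic energy, from the complex of both partners.

Across the whole step we write down a reaction energy that comes to 21.4 kcal/mol between the path's two minima, the products staying together as one complex. For the climb itself we write a barrier that comes to 31.3 kcal/mol. The blind forecast of 18.0 kcal/mol for the barrier ended up 13.3 kcal/mol too low. The barrier counts from a single arrangement and conformer of the partners, and a lower one is not ruled out.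

Now the geometry, and we begin with the bond that stays drawn in all the pictures: the three values are an N8-O1 distance of 1.25 Å in the path's first minimum, an N8-O1 distance of 1.33 Å at the saddle and an N8-O1 distance of 1.36 Å at the product end of the path.

The bond that breaks comes next. The reactant shows a C5-H5 distance of 1.09 Å at the path's start, and the saddle point shows a C5-H5 length of 1.32 Å at the saddle point. The guess of 1.33 Å for C5-H5 proved 0.01 Å too long.

That leaves the new bond on the oxygen. The product has H5-O1 measuring 0.98 Å at the path's product end, and the saddle point has an H5-O1 separation of 1.21 Å in the transition structure. The forecast of 1.21 Å for H5-O1 came out right to the printed digit. Electronic energies hold no zero-point energy, and a hydrogen moves in this step.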